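`C[Si](C)(C)C[n:3]1[n:5][c:9](C)[o:6][c:8]1=O>>C[Si](C)(C)C[N-:3][N+:5]#[C:9]C.O=[C:8]=[O:6]`

`C[c:9]1[n:5][n:3](-c2c(F)c(F)c(F)c(F)c2F)[c:8](=O)[o:6]1>>C[C:9]#[N+:5][N-:3]c1c(F)c(F)c(F)c(F)c1F.O=[C:8]=[O:6]`

The two reactions shown share their class: either one, taken from left to right as drawn, is a loss of carbon dioxide from a 1,3,4-oxadiazol-2(3H)-one to a nitrile imine.

The single change between the two structures is the group on N3: the (trimethylsilyl)methyl member carries a (trimethylsilyl)methyl group there, the pentafluorophenyl member a pentafluorophenyl group. On the left-hand side of each reaction stands one molecule, built on a five-membered ring. The ring runs N3, N5, C9, O6, C8 and back to N3, with a carbonyl oxygen on C8 and a double bond between C9 and N5. On the right-hand side stand two molecules: carbon dioxide and an open chain. The same bonds change in both members. C9-O6 breaks and N3-C8 breaks, which opens the ring and separates C8 and O6 from the remaining ring atoms. C9-N5 rises to a triple bond. C8-O6 rises to a double bond, so that C8 carries two double bonds to oxygen in the carbon dioxide. The chain bears formal charges that the ring lacks: negative on N3, positive on N5. The changed group sits on N3 on both sides, directly on an atom whose bond breaks: in the ring N3 holds it beside C8 and N5, and in the chain N3 holds it beside N5 alone. In the (trimethylsilyl)methyl member the atom bonded to N3 is a methylene carbon, and the silicon stands one bond beyond it. In the pentafluorophenyl member the atom bonded to N3 is a carbon of the fluorinated ring, and the five fluorine atoms stand on the remaining ring carbons.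

Either member's reaction energy is a difference between the separate, relaxed molecules of the two sides: right-hand side less left-hand side; structures are not part of the comparison: reactants and products are those optimised at B3LYP-D3(BJ)/def2-SVP for both levels; only the level changes; the reaction energies stay electronic and in the gas phase; two reaction energies within 1.0 kcal/mol of each other are too close to call; otherwise the more negative one is named as the lower. The reaction energies at B3LYP-D3(BJ)/def2-SVP are 50.4 kcal/mol (the (trimethylsilyl)methyl member) and 39.4 kcal/mol (the pentafluorophenyl member); the difference comes to 11.0 kcal/mol, and the lower value belongs to the pentafluorophenyl member. At ωB97M-V/def2-TZVP the (trimethylsilyl)methyl member shows a reaction energy of 54.5 kcal/mol, the pentafluorophenyl member one of 44.4 kcal/mol: a difference of 10.1 kcal/mol, and the pentafluorophenyl member lies lower. Run the pentafluorophenyl member's reaction forwards and the (trimethylsilyl)methyl member's backwards, on paper: the energy of that exchange is the pentafluorophenyl member's reaction energy less the (trimethylsilyl)methyl member's. The (trimethylsilyl)methyl member's reaction energy shifts by +4.1 kcal/mol between B3LYP-D3(BJ)/def2-SVP and ωB97M-V/def2-TZVP; the pentafluorophenyl member's shifts by +5.0 kcal/mol: the difference goes from -11.0 kcal/mol to -10.1 kcal/mol, a change of 0.9 kcal/mol. For 86 counted pairs from 41 reactions of the class, a pair's difference changes by a median of 0.2 kcal/mol, against 4.2 kcal/mol for a reaction energy alone, both as sizes; in eight pairs out of ten the change is 0.6 kcal/mol or less; 49 pairs can be ranked at B3LYP-D3(BJ)/def2-SVP, and at ωB97M-V/def2-TZVP the ranking is unchanged in 49, reversed in none and lost, as too close, in none; the pairs counted for the class include this pair. If a further pair from the class is to be judged, take the difference at ωB97M-V/def2-TZVP to be its value at B3LYP-D3(BJ)/def2-SVP: within 0.6 kcal/mol of that value eight times out of ten; in 49 of the 49 ranked pairs the lower member stays the same; single reaction energies are shifted at least twice as much, 4.2 kcal/mol against 0.2 kcal/mol in the median; the 0.6 kcal/mol reflects how the differences scatter, not how accurate either level is. For this pair the rule is off by 0.9 kcal/mol, a miss outside the 0.6 kcal/mol that covers eight pairs in ten; the ranking is the same both times: the pentafluorophenyl member lies lower at B3LYP-D3(BJ)/def2-SVP and at ωB97M-V/def2-TZVP.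

How often such an estimate holds was counted on some computed cases of the class; for further cases it may hold less often.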